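`c1cc[c:4]([N+:1]#[C-:9])c(-c2ccoc2)c1`

C4-C9 is the bond to be made and C4-N1 the bond to be broken in `c1cc[c:4]([N+:1]#[C-:9])c(-c2ccoc2)c1>>c1cc[c:4]([C:9]#[N:1])c(-c2ccoc2)c1`. The step drawn here, read from left to right, is a rearrangement of an isocyanide to a nitrile.

What is the reactant? It is a benzene ring with two substituents on neighbouring ring carbons and a hydrogen on each of the other four. One of the two substituted ring carbons is C4, and it carries the isocyano group through N1.

What sits at the reacting atoms? C4 is bonded to two ring carbons and to N1. N1 bears a formal positive charge and has two neighbours, C4 and C9, with a triple bond to C9. C9 is the terminal atom of the group: it bears a formal negative charge, carries no hydrogen and has N1 as its one neighbour.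

What is the other substituent? It is a furan ring, with five ring atoms, one of them oxygen. It is attached through a carbon that has no bond to the oxygen. This ring and the benzene ring are drawn alike on both sides of the reaction, and neither has a bond on the list of changes.

What does the group do in the drawing? C4-N1 breaks and C4-C9 forms in the same step. The triple bond between the two atoms of the group is drawn on both sides.

What is new in the product? C4 now bears C9 in place of N1, and N1 is the terminal atom of a cyano group. The product carries no formal charges.

Geometries from B3LYP-D3(BJ)/def2-SVP; on them electronic energies in the gas phase, barriers from the reactant at its lowest located minimum. -2.6 kcal/mol: by so much this step's barrier moves from B3LYP-D3(BJ)/def2-SVP, 41.2 kcal/mol, to B3LYP-D3(BJ)/def2-TZVP, 38.6 kcal/mol. In its class, 192 steps computed alike, the same change comes to -2.8 kcal/mol in the median and to between -3.4 kcal/mol and -2.5 kcal/mol in eight of ten: this step lies inside that span. Add the class's median to a barrier at B3LYP-D3(BJ)/def2-SVP: in eight of ten or more of these steps the sum lay within 0.6 kcal/mol of the barrier at B3LYP-D3(BJ)/def2-TZVP; on a next step of the class allow for as much. Tried on this step: 38.4 kcal/mol expected, 38.6 kcal/mol found at B3LYP-D3(BJ)/def2-TZVP: off by 0.2 kcal/mol, inside the allowance.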